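`COc1cccc([C:2](=O)[O:3]/[CH:4]=[CH:1]\[CH:8]=[N:5]\C)c1`

N5-C2 has to be made and O3-C2 has to be broken in `COc1cccc([C:2](=O)[O:3]/[CH:4]=[CH:1]\[CH:8]=[N:5]\C)c1>>COc1cccc([C:2](=O)[N:5](C)/[CH:8]=[CH:1]\[CH:4]=[O:3])c1`. The step drawn here, read from left to right, is a 1,5-shift of an acyl group from oxygen to nitrogen.

The reactant, read from the aryl end: a benzene ring with a methoxy group, and meta to that group the carbonyl carbon C2. C2 carries the ring, its carbonyl oxygen and O3. O3 is the ester oxygen, and on its other side it holds C4, a vinylic carbon; at this end the molecule is an enol ester. C4 is double-bonded to C1, and O3 and C8 are drawn cis across that double bond. C1 is singly bonded to C8, and C8 is double-bonded to N5, an imine nitrogen with a methyl group on it. C4, C1 and C8 each bear one hydrogen. The chain O3, C4, C1, C8, N5 is five atoms long, with C2 attached at the O3 end.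

Besides the two bonds named at the start, four bonds change as drawn: C8-C1 rises to a double bond, C4-O3 rises to a double bond, N5-C8 drops to a single bond, and C1-C4 drops to a single bond. C2 keeps its aryl ring and its carbonyl oxygen, and the methoxy group stays where it is.

What is new in `COc1cccc([C:2](=O)[N:5](C)/[CH:8]=[CH:1]\[CH:4]=[O:3])c1` is an amide: N5 now bears C2, the methyl group and C8, and C8 is double-bonded to C1. At the other end, C4 is an aldehyde carbon with O3 as its carbonyl oxygen. C4 and N5 are drawn cis across the new carbon-carbon double bond.

Geometries from B3LYP-D3(BJ)/def2-SVP; on them electronic energies in the gas phase, barriers from the reactant at its lowest located minimum. 14.2 kcal/mol at M06-2X/def2-TZVP, 13.4 kcal/mol at ωB97M-V/def2-TZVP: this step's barrier moves by -0.8 kcal/mol between the two. Eight of ten of the 96 steps of its class computed alike show a move between -1.8 kcal/mol and -0.5 kcal/mol, with a median of -0.8 kcal/mol: this step lies inside that span. Add the class's median to a barrier at M06-2X/def2-TZVP: in eight of ten or more of these steps the sum lay within 1.0 kcal/mol of the barrier at ωB97M-V/def2-TZVP; on a next step of the class allow for as much. On this step itself 14.2 kcal/mol with the median added gives 13.4 kcal/mol, 0.0 kcal/mol from the 13.4 kcal/mol at ωB97M-V/def2-TZVP: within that allowance; taken as it is, the barrier at M06-2X/def2-TZVP misses that at ωB97M-V/def2-TZVP by 0.8 kcal/mol; this step is one of the 96 steps counted.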